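Read the drawing with me, and watch which groups sit on the reacting atoms: `[C-:6]#[O+:7].CC(=O)[C:1](=O)[NH:2]C>>CC(=O)[C:1](=O)[C:6](=[O:7])[NH:2]C`. A carbon-carbon bond forms, a carbon-nitrogen bond forms, a carbon-nitrogen bond breaks and a carbon-oxygen triple bond becomes a double bond: this pattern the step shares with the other members of its class, steps that start from two molecules, all from a public data set, all recomputed alike. Of a structure only the changing bonds, and which of them have an atom in common, decide on membership; 10 non-hydrogen atoms is the largest member's size. What do you have in front of you? The small partner is carbon monoxide: C6 and O7 are joined by a triple bond, with the formal negative charge on C6 and the formal positive charge on O7. The other partner is an amide. What sits at C1? A carbonyl oxygen, an acetyl group and N2. And at N2? One hydrogen, a methyl group and C1. Which bonds change? C1-C6 forms and N2-C6 forms, each at the carbon of carbon monoxide, while N2-C1 breaks. C6-O7 drops to a double bond. What about the shape of the saddle point? There, three of the four labelled atoms form a ring, and the other labelled atom lies outside it. And what is new in the product? You now find three carbonyl groups in a row. C6 is an amide carbon bearing O7, C1 and N2; C1 is a ketone carbon bearing its oxygen, the acetyl group and C6; N2 bears its hydrogen, its methyl group and C6. The geometries come from B3LYP-D3(BJ)/def2-SVP; the barriers, electronic energies in the gas phase, count from the separated molecules. 62.1 kcal/mol at B3LYP/def2-SVP, 58.4 kcal/mol at B3LYP-D3(BJ)/def2-SVP: this step's barrier moves by -3.7 kcal/mol between the two. Over 68 steps of the class, computed alike, that change has a median of -3.4 kcal/mol; its middle eight tenths run from -4.0 kcal/mol to -2.9 kcal/mol: this step lies inside that span. What carries over to a next step computed alike is the barrier at B3LYP/def2-SVP plus the class's median, with an allowance of 0.6 kcal/mol, as an estimate of the barrier at B3LYP-D3(BJ)/def2-SVP: in the class itself that held for eight of ten or more of the steps. This step itself: 62.1 kcal/mol at B3LYP/def2-SVP against 58.4 kcal/mol at B3LYP-D3(BJ)/def2-SVP, 3.7 kcal/mol apart; with the median added 58.7 kcal/mol, 0.3 kcal/mol apart: within the allowance. This step is itself among the 68 steps counted.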